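Look at the left-hand side of `CC(C)(C)[N+:6]([B-:9](Cl)(Cl)[CH2:1][CH:7]=[CH2:3])=[CH2:8]>>CC(C)(C)[N:6]([B:9](Cl)Cl)[CH2:8][CH2:3][CH:7]=[CH2:1]`: B9 carries two chlorine atoms and an allyl chain joined through C1, and that chain ends in a double bond between C7 and C3. N6, bonded to B9, carries a tert-butyl group and a double bond to the methylene carbon C8. The drawing puts a formal plus charge on N6 and a formal minus charge on B9. Now read across to the right-hand side. C3-C8 forms and C1-B9 breaks. C7-C1 rises to a double bond, C3-C7 drops to a single bond, and N6-C8 drops to a single bond. B9 and N6 stay bonded, and the formal charges are gone.

As drawn, from left to right, this step is a transfer of the allyl group from boron to the imine carbon within the adduct of an allylborane with an imine, over a ring of six, giving an aminoborane.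

At the saddle point, the reacting atoms form a ring of six in a boat. How high is the climb to that saddle point? From which point does the count start? How far does the number move with another method, and with a solvent around the molecule?

The setting, unless another is named: electronic energy, ωB97M-V/def2-TZVP//B3LYP-D3(BJ)/def2-SVP, the gas phase, with a barrier measured from the reactant at its lowest located minimum. For this saddle point, the calculation gives a 21.1 kcal/mol barrier at ωB97M-V/def2-TZVP//B3LYP-D3(BJ)/def2-SVP in the gas phase, in electronic energy, above the reactant at its lowest located minimum.

The end of the path on the reactant side is a starting point of its own. The same saddle point has a 20.0 kcal/mol barrier at ωB97M-V/def2-TZVP//B3LYP-D3(BJ)/def2-SVP in the gas phase, in electronic energy, above the minimum at the reactant end of the path.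

Now the method. Keeping the structures of the saddle point and of the minima on both sides as B3LYP-D3(BJ)/def2-SVP gave them, the barrier in electronic energy above the reactant at its lowest located minimum in the gas phase is 16.1 kcal/mol at B3LYP-D3(BJ)/def2-SVP, 16.3 kcal/mol at B3LYP-D3(BJ)/6-31G(d), 18.8 kcal/mol at M06-2X/6-31G(d) and 21.1 kcal/mol at ωB97M-V/def2-TZVP. Set against the method that supplied the geometries, in electronic energy in the gas phase, the change from B3LYP-D3(BJ)/def2-SVP to B3LYP-D3(BJ)/6-31G(d)//B3LYP-D3(BJ)/def2-SVP moves the barrier, counted from the reactant at its lowest located minimum, by 0.2 kcal/mol: the two values count as about the same. Next, in electronic energy in the gas phase, the change from B3LYP-D3(BJ)/def2-SVP to M06-2X/6-31G(d)//B3LYP-D3(BJ)/def2-SVP raises the barrier, counted from the reactant at its lowest located minimum, by 2.7 kcal/mol.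

Solvent comes last: two solvents, two models for each. At B3LYP-D3(BJ)/def2-SVP, in electronic energy, a conductor-like polarizable continuum model of acetonitrile in place of the gas phase raises the barrier, counted from the reactant at its lowest located minimum, by 3.2 kcal/mol. Also, at B3LYP-D3(BJ)/def2-SVP, in electronic energy, the SMD (solvation model based on density) continuum model of acetonitrile in place of the gas phase raises the barrier, counted from the reactant at its lowest located minimum, by 3.2 kcal/mol. For the other solvent, at B3LYP-D3(BJ)/def2-SVP, in electronic energy, a conductor-like polarizable continuum model of toluene in place of the gas phase raises the barrier, counted from the reactant at its lowest located minimum, by 1.8 kcal/mol. With its second model, at B3LYP-D3(BJ)/def2-SVP, in electronic energy, the SMD (solvation model based on density) continuum model of toluene in place of the gas phase raises the barrier, counted from the reactant at its lowest located minimum, by 1.5 kcal/mol.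

Where does the step lead? The step carries a reaction energy of -18.9 kcal/mol at B3LYP-D3(BJ)/def2-SVP in the gas phase, in electronic energy, between the minima at the two ends of the path. It also carries a reaction energy of -18.2 kcal/mol at ωB97M-V/def2-TZVP//B3LYP-D3(BJ)/def2-SVP in the gas phase, in electronic energy, between the minima at the two ends of the path.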